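`F[C:3]([CH:4]=[CH2:2])=[CH2:5].C/[CH:8]=[CH:9]/[N+](=O)[O-]`

Six carbon atoms, C2, C4, C3, C5, C9 and C8, make up the ring of reacting atoms at the endo saddle point of this cycloaddition. The diene `F[C:3]([CH:4]=[CH2:2])=[CH2:5]` carries a fluorine on C3, and its two methylene ends are C2 and C5. The alkene `C/[CH:8]=[CH:9]/[N+](=O)[O-]` carries a methyl group on C8 and a nitro group on C9. In the product `C[C@H:8]1[CH2:2][CH:4]=[C:3](F)[CH2:5][C@@H:9]1[N+](=O)[O-]` the methylene end C2 is joined to C8 and the methylene end C5 is joined to C9. Two bonds form: C2-C8 is a new bond, and C5-C9 is a new bond as well. Within the diene, C2-C4 drops to a single bond and C3-C5 drops to a single bond, while C4-C3 rises to a double bond. In the alkene, C8-C9 drops to a single bond. The drawn product is a cyclohexene in which the fluorine stays on the remaining double bond and the methyl and nitro groups stand on neighbouring ring carbons.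

The saddle point and the minima on both sides were optimised at B3LYP-D3(BJ)/def2-SVP in the gas phase; every other level enters as a single point on those structures. Two matters are open for a reader who meets a barrier for this step in a paper. How high is the barrier at each of the levels applied? How many kilocalories per mole separate each of them from the value at the level of the geometry?

On conventions, what follows is electronic energy at B3LYP-D3(BJ)/def2-SVP in the gas phase wherever nothing else is named, with each barrier counted from the separated molecules. For the climb to this saddle point, the barrier in electronic energy above the separated molecules in the gas phase, always with the saddle point and the minima on both sides as optimised at B3LYP-D3(BJ)/def2-SVP, comes to 13.3 kcal/mol at B3LYP-D3(BJ)/def2-SVP, 17.7 kcal/mol at B3LYP-D3(BJ)/def2-TZVP, 11.7 kcal/mol at PBE0-D3(BJ)/def2-SVP and 20.2 kcal/mol at ωB97M-V/def2-TZVP.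

The energy of the whole step is a separate matter. With the geometry's own level the cycloaddition has a reaction energy in electronic energy between the separate, relaxed molecules of the two sides at B3LYP-D3(BJ)/def2-SVP in the gas phase that comes to -47.2 kcal/mol. The same functional in the other basis set yields a reaction energy in electronic energy between the separate, relaxed molecules of the two sides at B3LYP-D3(BJ)/def2-TZVP//B3LYP-D3(BJ)/def2-SVP in the gas phase that comes to -39.4 kcal/mol. The third level in the series returns a reaction energy in electronic energy between the separate, relaxed molecules of the two sides at PBE0-D3(BJ)/def2-SVP//B3LYP-D3(BJ)/def2-SVP in the gas phase that comes to -57.1 kcal/mol. The fourth has a reaction energy in electronic energy between the separate, relaxed molecules of the two sides at ωB97M-V/def2-TZVP//B3LYP-D3(BJ)/def2-SVP in the gas phase that comes to -48.5 kcal/mol.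

What remains is the distance of each barrier from the value at the level of the optimisation, taken in the same order. For the change of basis set alone, going from B3LYP-D3(BJ)/def2-SVP to B3LYP-D3(BJ)/def2-TZVP//B3LYP-D3(BJ)/def2-SVP, in electronic energy in the gas phase, raises the barrier, counted from the separated molecules, by 4.3 kcal/mol. For the change of functional alone, going from B3LYP-D3(BJ)/def2-SVP to PBE0-D3(BJ)/def2-SVP//B3LYP-D3(BJ)/def2-SVP, in electronic energy in the gas phase, lowers the barrier, counted from the separated molecules, by 1.7 kcal/mol. Where both are exchanged, going from B3LYP-D3(BJ)/def2-SVP to ωB97M-V/def2-TZVP//B3LYP-D3(BJ)/def2-SVP, in electronic energy in the gas phase, raises the barrier, counted from the separated molecules, by 6.8 kcal/mol.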